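`N[c:9]1[n:2][c:6]([OH:3])[cH:1][nH:7]1`

The bonds that change in this step lie on a ring of six reacting atoms at the saddle point, made up of O3, C1, N7, C9, N2 and C6. The reactant `N[c:9]1[n:2][c:6]([OH:3])[cH:1][nH:7]1` is a five-membered heterocycle that carries an amino group on C9 and a hydroxyl group on C6. The product `N[C+:9]([N:2]=[C:6]=[CH:1][OH:3])[NH-:7]` is an open chain. Reading one structure against the other gives the list of events. The hydroxyl group leaves its carbon, so C6-O3 breaks. The same oxygen arrives at the neighbouring carbon, so O3-C1 forms. The heterocycle opens where C1-N7 breaks. In the drawn product C6 holds cumulated double bonds to N2 and to C1, C9 carries a formal positive charge, and N7 carries a formal negative charge.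

Two questions are open for a case of this kind. How high is the barrier for a step that moves a hydroxyl group and opens a heterocycle in the same event? And how much does that number move when the level of theory is changed while the structures are kept?

A convention comes before any number: unless something else is named, an energy here is an electronic energy at B3LYP-D3(BJ)/def2-SVP in the gas phase, and a barrier is counted from the minimum at the reactant end of the path. The saddle point and the minima on both sides of it were optimised at that level, and each further level enters as a single point on those structures. For the geometry's own level the calculation finds a barrier in electronic energy above the minimum at the reactant end of the path at B3LYP-D3(BJ)/def2-SVP in the gas phase that comes to 102.2 kcal/mol. The open chain is placed by a reaction energy in electronic energy between the minima at the two ends of the path at B3LYP-D3(BJ)/def2-SVP in the gas phase that comes to 50.0 kcal/mol.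

The closest relative by name comes next. Here the result is a barrier in electronic energy above the minimum at the reactant end of the path at B3LYP/def2-SVP//B3LYP-D3(BJ)/def2-SVP in the gas phase that comes to 101.8 kcal/mol. As for the shift, set against B3LYP-D3(BJ)/def2-SVP, B3LYP/def2-SVP//B3LYP-D3(BJ)/def2-SVP moves the barrier, counted from the minimum at the reactant end of the path, by 0.4 kcal/mol, which counts as about the same, both in electronic energy in the gas phase. The companion value for the ends of the path is a reaction energy in electronic energy between the minima at the two ends of the path at B3LYP/def2-SVP//B3LYP-D3(BJ)/def2-SVP in the gas phase that comes to 49.1 kcal/mol.

The two remaining levels differ from the geometry's own in both parts of their names. The first of them yields a barrier in electronic energy above the minimum at the reactant end of the path at M06-2X/def2-TZVP//B3LYP-D3(BJ)/def2-SVP in the gas phase that comes to 102.2 kcal/mol. In comparison, set against B3LYP-D3(BJ)/def2-SVP, M06-2X/def2-TZVP//B3LYP-D3(BJ)/def2-SVP moves the barrier, counted from the minimum at the reactant end of the path, by 0.0 kcal/mol, which counts as about the same, both in electronic energy in the gas phase. Between the two minima it returns a reaction energy in electronic energy between the minima at the two ends of the path at M06-2X/def2-TZVP//B3LYP-D3(BJ)/def2-SVP in the gas phase that comes to 49.6 kcal/mol.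

The other one gives a barrier in electronic energy above the minimum at the reactant end of the path at ωB97M-V/def2-TZVP//B3LYP-D3(BJ)/def2-SVP in the gas phase that comes to 99.8 kcal/mol, and for the two ends of the path a reaction energy in electronic energy between the minima at the two ends of the path at ωB97M-V/def2-TZVP//B3LYP-D3(BJ)/def2-SVP in the gas phase that comes to 49.7 kcal/mol. For the barrier, set against B3LYP-D3(BJ)/def2-SVP, ωB97M-V/def2-TZVP//B3LYP-D3(BJ)/def2-SVP lowers the barrier, counted from the minimum at the reactant end of the path, by 2.4 kcal/mol, both in electronic energy in the gas phase.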